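Question: for the step `[CH-:9]=[NH2+:4].CN[CH:5]([OH:6])[CH2:2]C>>CN[CH:5]=[O:6].C[CH2:2][CH2:9][NH2:4]`, how high is the barrier at each of the levels applied to it, and what is the reaction energy at each?

The bonds come before any energy. C9-H6 forms and C9-C2 forms, both at the one carbon of `[CH-:9]=[NH2+:4]`. H6-O6 breaks and C2-C5 breaks, both in `C[CH2:2][CH:5]([OH:6])NC`. In that molecule C5 carries the hydroxyl group O6-H6, the ethyl group through C2, and a methylamino group. The formally negative C9 thus takes up a hydrogen atom and an ethyl group from one and the same partner, and C5-O6 rises to a double bond. C9-N4 drops to a single bond. What is left of the hydroxyl compound is `CNC=O`, and the ethyl group ends up in `CCCN`. At the saddle point five of the six named atoms form a ring, and a bond that changes lies outside this ring.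

The saddle point and the minima on both sides were optimised once, and every other level is a single point on those structures. As convention for all energies, the level is B3LYP-D3(BJ)/def2-SVP in the gas phase and the energies are given in electronic energy, unless something else is named; a barrier is counted from the separated molecules.

How high is the barrier at the geometry's own level, and what do the other two levels give for it? According to the calculation, the barrier in electronic energy above the separated molecules in the gas phase, always with the saddle point and the minima on both sides as optimised at B3LYP-D3(BJ)/def2-SVP, comes to 25.8 kcal/mol at B3LYP-D3(BJ)/def2-SVP, 31.0 kcal/mol at B3LYP/def2-SVP and 34.7 kcal/mol at ωB97M-V/def2-TZVP.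

What does the step release or cost between the two sides? At the level of the optimisation the products come out with a reaction energy of -62.8 kcal/mol in electronic energy between the separate, relaxed molecules of the two sides at B3LYP-D3(BJ)/def2-SVP in the gas phase. The second level in the series yields a reaction energy of -63.5 kcal/mol in electronic energy between the separate, relaxed molecules of the two sides at B3LYP/def2-SVP//B3LYP-D3(BJ)/def2-SVP in the gas phase. The third one has a reaction energy of -57.8 kcal/mol in electronic energy between the separate, relaxed molecules of the two sides at ωB97M-V/def2-TZVP//B3LYP-D3(BJ)/def2-SVP in the gas phase.

There remain the shifts of the barrier against the geometry's own level, in the same order of levels. For the second level, in electronic energy in the gas phase, the change from B3LYP-D3(BJ)/def2-SVP to B3LYP/def2-SVP//B3LYP-D3(BJ)/def2-SVP raises the barrier, counted from the separated molecules, by 5.2 kcal/mol. For the third level, in electronic energy in the gas phase, the change from B3LYP-D3(BJ)/def2-SVP to ωB97M-V/def2-TZVP//B3LYP-D3(BJ)/def2-SVP raises the barrier, counted from the separated molecules, by 8.9 kcal/mol.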